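`[BH3-:5][NH3+:6].C/[CH:3]=[N:8]/c1ccc(Cl)cc1`

The imine carbon C3 carries a methyl group and one hydrogen, and the imine nitrogen N8 carries a para-chlorophenyl ring. In the other molecule, B5 and N6 are joined directly, each with three hydrogens. B5 bears a formal negative charge and N6 a formal positive one, with H5 on B5 and H6 on N6. The step as drawn is `[BH3-:5][NH3+:6].C/[CH:3]=[N:8]/c1ccc(Cl)cc1>>[BH2:5][NH2:6].C[CH2:3][NH:8]c1ccc(Cl)cc1`.

The step drawn here, read from left to right, is a transfer of two hydrogens from an amine borane to an imine.

The bonds H6-N8 and H5-C3 form, while H6-N6 and B5-H5 break, and C3-N8 drops to a single bond. From the structures one would expect H5 to arrive as a hydride at the electrophilic carbon C3, and N8 should take H6 as a proton. The forecaster reasoned that the methyl group on C3 would raise the barrier a little. The forecaster judged that the para-chlorophenyl group on N8 would help the hydride transfer and hinder proton acceptance; it reasoned that these effects would roughly cancel. The forecaster pictured two light atoms in flight in one cyclic arrangement. It thought that bare electronic energies would exaggerate the barrier somewhat. The forecaster reasoned that the step would trade two weak bonds to hydrogen and a pi bond for two strong bonds to hydrogen and a boron-nitrogen double bond; it expected a reaction energy clearly below zero.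

Here the level is ωB97M-V/def2-TZVP//B3LYP-D3(BJ)/def2-SVP in the gas phase, energies are told in electronic energy and a barrier is measured from the separated molecules, save where something else is named. For the saddle point the calculation gives an 11.3 kcal/mol barrier in electronic energy above the separated molecules at ωB97M-V/def2-TZVP//B3LYP-D3(BJ)/def2-SVP in the gas phase. The blind forecast of 26.0 kcal/mol for the barrier in electronic energy above the separated molecules at ωB97M-V/def2-TZVP//B3LYP-D3(BJ)/def2-SVP in the gas phase was 14.7 kcal/mol too high.

The same saddle point carries other numbers, one for each kind of energy. Zero-point energy comes first, with a 10.4 kcal/mol barrier in electronic energy with zero-point energy above the separated molecules at ωB97M-V/def2-TZVP//B3LYP-D3(BJ)/def2-SVP in the gas phase. Enthalpy comes next, with a 9.4 kcal/mol barrier in enthalpy above the separated molecules at ωB97M-V/def2-TZVP//B3LYP-D3(BJ)/def2-SVP in the gas phase.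

The activation quantity that enters the rate constant is the difference between the saddle point and the separated reactants in their standard state, with thermal motion counted. The harmonic treatment comes to a 21.3 kcal/mol barrier in free energy (harmonic, 1 atm) above the separated molecules at ωB97M-V/def2-TZVP//B3LYP-D3(BJ)/def2-SVP in the gas phase. The treatment of low modes is the next choice, and it yields a 22.2 kcal/mol barrier in free energy (low modes after Grimme, 1 atm) above the separated molecules at ωB97M-V/def2-TZVP//B3LYP-D3(BJ)/def2-SVP in the gas phase. The final choice is the standard state, which appears in a 19.4 kcal/mol barrier in free energy (harmonic, 1 M) above the separated molecules at ωB97M-V/def2-TZVP//B3LYP-D3(BJ)/def2-SVP in the gas phase and in a 20.3 kcal/mol barrier in free energy (low modes after Grimme, 1 M) above the separated molecules at ωB97M-V/def2-TZVP//B3LYP-D3(BJ)/def2-SVP in the gas phase.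

The step ends with a reaction energy of -24.0 kcal/mol in electronic energy between the minima at the two ends of the path at B3LYP-D3(BJ)/def2-SVP in the gas phase. The path also carries a reaction energy of -24.6 kcal/mol in electronic energy between the minima at the two ends of the path at ωB97M-V/def2-TZVP//B3LYP-D3(BJ)/def2-SVP in the gas phase. The molecules show a reaction energy of -29.5 kcal/mol in electronic energy between the separate, relaxed molecules of the two sides at ωB97M-V/def2-TZVP//B3LYP-D3(BJ)/def2-SVP in the gas phase. The blind forecast of -14.0 kcal/mol for the reaction energy in electronic energy between the separate, relaxed molecules of the two sides at ωB97M-V/def2-TZVP//B3LYP-D3(BJ)/def2-SVP in the gas phase was 15.5 kcal/mol too high.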